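`C[N+:7](=[CH2:3])[CH-:9]/[CH:6]=[C:1](/F)[CH3:5]`

Take H5-C3, the bond to be made, and H5-C5, the bond to be broken, in this reaction: `C[N+:7](=[CH2:3])[CH-:9]/[CH:6]=[C:1](/F)[CH3:5]>>C[N:7]([CH3:3])/[CH:9]=[CH:6]\[C:1](F)=[CH2:5]`. As drawn, from left to right, this step is a [1,6] shift of hydrogen from a methyl group, cis to the dipole on the far carbon of the vinyl group, to the methylene end of a vinyl azomethine ylide, giving an N-methyl-1-aminodiene. What does the reactant hold? N7 carries a formal positive charge, a methyl group, a double bond to the methylene carbon C3 and a single bond to C9, and C9 carries the formal negative charge. C9 is joined to C6, and C6 is double-bonded to C1. C1 bears the fluorine and the methyl carbon C5, and C5 holds H5. What is new in the product? C3 is now a methyl carbon with the former H5 on it, and N7-C3 drops to a single bond, leaving N7 neutral. C6-C9 rises to a double bond, C1-C6 drops to a single bond, and C5-C1 rises to a double bond, making C5 a methylene end. The two barriers are taken from the reactant at its lowest located minimum; one level serves throughout, B3LYP-D3(BJ)/def2-SVP in the gas phase, for geometries and harmonic frequencies too; in this class one molecule passes through the saddle point. No vibration is ever at rest; what all of them keep at absolute zero is the zero-point energy, and its change enters the barrier. -1.6 kcal/mol: that is the correction of this step, whose barrier is 6.5 kcal/mol in electronic energy and 4.9 kcal/mol with zero-point energy. -1.6 kcal/mol is the median correction over 127 of the class's steps, and -2.1 kcal/mol to -1.2 kcal/mol holds four in five of them; the step told here lies inside that range. For a further step of the class: its electronic barrier less 1.6 kcal/mol, margin 0.5 kcal/mol: enough in at least four of five counted steps. 6.5 kcal/mol less 1.6 kcal/mol leaves 4.9 kcal/mol; computed: 4.9 kcal/mol; the gap, 0.0 kcal/mol, lies inside the margin.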